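As drawn, the step reads `c1(OC)cc2oc(c(C)c2c(OC)c1)[CH:4]=[O:8].C1C[C@H]([N:5](C1)/[CH:1]=[CH:6]/C)[C:7]([OH:9])=O>>O=[C:7]([C@@H]1CCC/[N+:5]1=[CH:1]/[C@@H:6]([C@H:4](c1oc2c(c(cc(OC)c2)OC)c1C)[OH:8])C)[O-:9]`. What sits on the reacting atoms? In the substrate, C4 is the aldehyde carbon, double-bonded to O8. It stands on a furan ring that also bears a methyl group and is fused to a benzene ring with two methoxy groups. In the propanal proline enamine, C6 carries a methyl group and is double-bonded to C1, and C1 is bonded to the ring nitrogen N5. The ring carbon next to N5 bears the carboxylic acid group, whose carbon is C7 and whose hydroxyl is O9-H9.

Which bonds must change? C4-C6 forms, O8-H9 forms and H9-O9 breaks. C1-C6 falls to a single bond, N5-C1 rises to a double bond and C4-O8 turns into a single bond. The product carries a positive charge on N5 and a negative charge on O9. What happens here is an addition of a proline enamine to an aldehyde.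

What would one expect from these structures? The forecaster reasoned that the electron-rich ring would donate into the carbonyl and lower the electrophilicity of C4. It expected a later transition state and a fairly advanced C4-C6 bond. The forecaster reasoned that charge separation would be costly. It pictured growing negative charge on O8 pulling H9 away from O9. It expected H9-O9 to be clearly stretched at the saddle point, with H9 near the middle.

And the height of the barrier? The forecaster reasoned that acid activation would remain in the transition state. It judged that the entropy penalty would be modest, since the two partners would be associated beforehand. It expected electronic activation and the loss of soft modes to make up the barrier.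

Now the saddle point itself: how far apart do the reacting atoms stand? The optimised structure has C4-C6 at 1.89 Å and O8-H9 at 1.44 Å and H9-O9 at 1.04 Å at the transition state. The carbon-carbon distance comes up for judgement here. The guess of 1.95 Å for C4-C6 proved 0.06 Å too long. For scale, the calculation finds a C4-C6 length of 1.56 Å at the path's end. The acid group gives a second yardstick, H9-O9 measuring 0.98 Å at the reactant end. The blind guess of 1.25 Å for H9-O9 at the saddle point came out 0.21 Å too long.

How much bonding does each contact carry? GFN2-xTB supplied the Wiberg bond orders. The three reacting bonds show C4-C6 with a bond order of 0.47 at the transition state, O8-H9 with a bond order of 0.18 and H9-O9 with a bond order of 0.65. Their neighbours show C1-C6 with a bond order of 1.32, N5-C1 with a bond order of 1.43 and C4-O8 with a bond order of 1.38. The carboxyl group contributes O9-C7 with a bond order of 1.27.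

How high is the climb? The coordinates and energies come from OrbMol v2 (a neural network potential). Gas-phase free energy (298 K and 1 atm, low modes treated after Grimme) is meant, measured from the complex of both partners, if nothing else is said. The step requires a barrier of 17.9 kcal/mol. The blind guess of 14.0 kcal/mol for the barrier turned out 3.9 kcal/mol too low. The path started from one initial conformer.

Where does the product lie? The step carries a reaction energy of 6.7 kcal/mol, from the first minimum to the last. The potential imitates ωB97M-V with def2-TZVPD. To match DFT on like steps, the energy of the saddle point was lowered by three tenths of a kcal/mol.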